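How far apart do two kinds of calculation on one set of geometries put the barrier of this step, and what can I carry over to the next step of its class?

Let us begin with the groups on the reacting atoms in `C[C@H:5]([O:1]N)[C@@:4](C)(O)[NH2:3]>>C[C@@H:5]([NH2:3])[C@:4](C)(O)[O:1]N`. C4 bears a methyl group, a hydroxyl group and the amino nitrogen N3, and it is bonded to C5. C5 bears a methyl group, a hydrogen and O1, the oxygen of an aminooxy group, whose terminal amino group stands on O1. The reactant is an open chain, and C4 and C5 are both stereocentres, each with four different groups.

In this step, as in every member of its class, a carbon-nitrogen bond forms, a carbon-oxygen bond forms, a carbon-nitrogen bond breaks and a carbon-oxygen bond breaks; the members are steps that start from one molecule, all from two public data sets and recomputed here. Of a structure only the changing bonds, and which of them have an atom in common, decide on membership; 10 non-hydrogen atoms is the largest member's size.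

Here the two heteroatoms N3 and O1 exchange places between the neighbouring carbons. On the oxygen side, C5-O1 breaks and C4-O1 forms. On the nitrogen side, C4-N3 breaks and C5-N3 forms. At the saddle point, C4, C5, N3 and O1 form a ring of four atoms. In the product `C[C@@H:5]([NH2:3])[C@:4](C)(O)[O:1]N`, C5 bears a primary amino group, and C4 holds two oxygens on one carbon, the hydroxyl oxygen and O1.

Counted from the minimum at the reactant end of the path: electronic energies, gas phase, geometries from B3LYP-D3(BJ)/def2-SVP throughout. From B3LYP-D3(BJ)/def2-SVP to ωB97M-V/def2-TZVP this step's barrier goes from 86.7 kcal/mol to 86.8 kcal/mol: by +0.1 kcal/mol. Its class, 107 steps computed alike, has a median of +1.4 kcal/mol for that change, with eight of ten from -1.9 kcal/mol to +6.9 kcal/mol: this step lies inside that span. A median move of +1.4 kcal/mol is less than the scatter around it: the allowance counts for more than the median; what carries over to a next step computed alike is the barrier at B3LYP-D3(BJ)/def2-SVP plus the class's median, with an allowance of 5.5 kcal/mol, as an estimate of the barrier at ωB97M-V/def2-TZVP: of the steps counted, eight of ten or more bear that out. If nothing is added, this step's barrier at B3LYP-D3(BJ)/def2-SVP is 0.1 kcal/mol off the one at ωB97M-V/def2-TZVP; the sum with the median, 88.1 kcal/mol, is 1.3 kcal/mol off, within the allowance; here the barrier at B3LYP-D3(BJ)/def2-SVP taken as it is lies nearer than the sum. The 107 steps counted include this step.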